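A: In `Clc1ccccc1[C:10]#[N+:3][CH-:2]/[CH:6]=[CH:7]\[CH3:9]>>Clc1ccccc1/[CH:10]=[N:3]/[CH:2]=[CH:6]\[CH:7]=[CH2:9]` the chlorinated benzene ring sits on C10, and C10 is triply bonded to N3. N3 bears the formal plus charge and C2, its neighbour, the formal minus charge. C2 is joined to C6, C6 is double-bonded to C7, and C7 carries the methyl carbon C9, which holds H9.

B: The chlorine stands on the ring carbon next to the one that bears C10. Across C7-C6, C2 and C9 are drawn cis. Now read the bonds off the two sides.

A: H9 leaves C9 and lands on C10: H9-C10 forms and H9-C9 breaks. C9-C7 rises to a double bond, C6-C2 rises to a double bond, and C7-C6 drops to a single bond. The carbon-nitrogen triple bond at C10 is drawn as a double bond on the right, and the right side carries no formal charges.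

B: Count the chain from C9 to C10.

A: C9, C7, C6, C2, N3, C10: six atoms.

B: What class of step is that, as drawn?

A: The step drawn here, read from left to right, is a [1,6] shift of hydrogen from a methyl group, cis to the dipole on the far carbon of the vinyl group, to the nitrile carbon of a C-vinyl nitrile ylide, giving a 2-azatriene.

B: Then we walk the path, and for that we need the terms.

A: What follows is electronic energy at B3LYP-D3(BJ)/def2-SVP in the gas phase, with each barrier counted from the minimum at the reactant end of the path, wherever nothing else is named. Bond orders are Wiberg bond orders in the IAO basis.

B: Where does H9 stand between C9 and C10 on the way up?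

A: Looking at H9, once 26% of the stretch of the path in which the bonds change lies behind, the electronic energy at B3LYP-D3(BJ)/def2-SVP in the gas phase has come to 6.3 kcal/mol above the minimum at the reactant end of the path; H9-C10 measures 1.91 Å (bond order 0.08), H9-C9 measures 1.12 Å (0.86).

B: Where does the transition state lie?

A: 62% of the stretch of the path in which the bonds change lies before the transition state.

B: And how far have the two bonds at H9 come there, by bond order?

A: The two forming and breaking bonds have made 41% of their change in bond order at the transition state, on average: by that measure (under 40% early, over 60% late) it is central; where it lies on the way, in per cent of the stretch, is another measure.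

B: How high is the barrier?

A: The step has a barrier that comes to 10.7 kcal/mol above the minimum at the reactant end of the path, in electronic energy at B3LYP-D3(BJ)/def2-SVP in the gas phase. Beside it stands a barrier that comes to 12.8 kcal/mol above the minimum at the reactant end of the path, in electronic energy at ωB97M-V/def2-TZVP//B3LYP-D3(BJ)/def2-SVP in the gas phase.

B: Where does H9 stand on the far side of the transition state?

A: At C10 and C9, once 96% of the stretch of the path in which the bonds change lies behind, the electronic energy at B3LYP-D3(BJ)/def2-SVP in the gas phase has come to 6.1 kcal/mol below the minimum at the reactant end of the path; H9-C10 measures 1.10 Å (bond order 0.86), H9-C9 measures 1.93 Å (0.05). From the point at 96% of that stretch the energy has 12.9 kcal/mol yet to fall to the minimum at the product end of the path. The step comes with a reaction energy of -19.0 kcal/mol between the minima at the two ends of the path, in electronic energy at B3LYP-D3(BJ)/def2-SVP in the gas phase.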